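The bonds that have to be made and broken are named by the atom labels of `C[C@@H:5](C[C:6](O)=[CH2:4])[C:1](=O)O>>C[C@H:5]1C[C@@:6]1(O)[CH2:4][C:1](=O)O`. The steps classed with this one are steps that start from one molecule, taken from a public data set and computed anew; they share one pattern of bonds with it: two carbon-carbon bonds form, a carbon-carbon bond breaks and a carbon-carbon double bond becomes a single bond. The sorting looks at the changing bonds and at which of them share an atom, at nothing beyond in the molecule; the members hold up to 10 non-hydrogen atoms.

C5-C6 and C1-C4 are the two bonds that form, C5-C1 is the bond that breaks, and C6-C4 drops to a single bond. The reactant is an open-chain carboxylic acid with one stereocentre and one carbon-carbon double bond. C1 is the carbon of its carboxyl group and is attached to C5, the stereocentre, which also bears a methyl group and a hydrogen. An unlabelled methylene carbon links C5 to C6. C6 bears a hydroxyl group and is doubly bonded to C4, the terminal methylene end of the chain. At the saddle point, the reacting atoms C1, C4, C5 and C6 form a ring of four atoms. The product holds a three-membered carbocycle, closed by the new bond C5-C6 and made up of C5, C6 and the unlabelled methylene carbon. The carboxyl group now stands on C4, which is a methylene link between that group and C6. C6 is a ring carbon bearing the hydroxyl group and C4, and C5 is a ring carbon bearing the methyl group and a hydrogen; both are stereocentres as drawn.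

Measured from the minimum at the reactant end of the path, the two barriers share one level, B3LYP-D3(BJ)/def2-SVP in the gas phase, which also gave geometries and harmonic frequencies; in this class one molecule passes through the saddle point. No vibration is ever at rest; what all of them keep at absolute zero is the zero-point energy, and its change enters the barrier. A correction of -2.3 kcal/mol leads from this step's barrier of 73.6 kcal/mol in electronic energy to 71.3 kcal/mol with zero-point energy. The class is counted over 257 steps: their median correction is -2.0 kcal/mol, and four in five of them fall between -3.1 kcal/mol and -1.3 kcal/mol; the step told here lies inside that range. Taking 2.0 kcal/mol off the electronic barrier of each of these steps gave the one with zero-point energy to within 1.1 kcal/mol in at least four cases in five: the margin to keep. The rule's answer for this step is 71.6 kcal/mol, the calculated barrier 71.3 kcal/mol; they part by 0.3 kcal/mol: inside the margin.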